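The ring of atoms where the bonds change: at the saddle point of `C/[CH:4]=[CH:2]\[CH:3]=[CH2:8].C/[N:5]=[CH:7]/C1OCCO1>>C[C@@H:4]1[CH:2]=[CH:3][CH2:8][C@H:7](C2OCCO2)[N:5]1C` the reacting atoms C4, C2, C3, C8, C7 and N5 form a ring of six atoms, and the shape is exo. As drawn, from left to right, this step is a hetero-Diels-Alder reaction of a diene with a heterodienophile.

Reading the structures, the chain in `[CH2:8]=[CH:3]/[CH:2]=[CH:4]\C` runs C8, C3, C2, C4, with double bonds at C8-C3 and C2-C4 and a methyl group on C4. In `C/[N:5]=[CH:7]/C1OCCO1` the double bond is C7-N5, with a methyl group on N5 and a five-membered ring holding two oxygens on C7. C8-C7 forms and C4-N5 forms: two new bonds, each with one end on the chain and one end on `C/[N:5]=[CH:7]/C1OCCO1`. The product `C[C@@H:4]1[CH:2]=[CH:3][CH2:8][C@H:7](C2OCCO2)[N:5]1C` has a six-membered ring holding N5. In the same step C8-C3 drops to a single bond, C2-C4 drops to a single bond, C7-N5 drops to a single bond, and C3-C2 rises to a double bond.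

The saddle point and the minima on both sides were optimised at B3LYP-D3(BJ)/def2-SVP. Every other level here is a single point on those geometries. Two things are open. How high is the barrier, and what reaction energy belongs to the step? And how far does each number differ from level to level?

What follows is electronic energy at B3LYP-D3(BJ)/def2-SVP in the gas phase, with each barrier counted from the separated molecules, wherever nothing else is named. The calculation gives a barrier of 20.3 kcal/mol in electronic energy above the separated molecules at B3LYP-D3(BJ)/def2-SVP in the gas phase. For the whole step it finds a reaction energy that comes to -34.7 kcal/mol in electronic energy between the separate, relaxed molecules of the two sides at B3LYP-D3(BJ)/def2-SVP in the gas phase.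

Next comes a single point, and here the computed value is a barrier of 33.9 kcal/mol in electronic energy above the separated molecules at B3LYP/def2-SVP//B3LYP-D3(BJ)/def2-SVP in the gas phase. The step itself comes out with a reaction energy that comes to -23.8 kcal/mol in electronic energy between the separate, relaxed molecules of the two sides at B3LYP/def2-SVP//B3LYP-D3(BJ)/def2-SVP in the gas phase. What does the dispersion term do to the barrier? At B3LYP-D3(BJ)/def2-SVP, in electronic energy, the D3(BJ) dispersion term lowers the barrier, counted from the separated molecules, by 13.6 kcal/mol.

Now another functional on the same basis set: this single point yields a barrier of 24.1 kcal/mol in electronic energy above the separated molecules at ωB97X-D/def2-SVP//B3LYP-D3(BJ)/def2-SVP in the gas phase. For the step as a whole, note a reaction energy that comes to -42.6 kcal/mol in electronic energy between the separate, relaxed molecules of the two sides at ωB97X-D/def2-SVP//B3LYP-D3(BJ)/def2-SVP in the gas phase. What is the shift in the barrier here? With B3LYP-D3(BJ)/def2-SVP as the reference, ωB97X-D/def2-SVP//B3LYP-D3(BJ)/def2-SVP gives a barrier, counted from the separated molecules, that is 3.8 kcal/mol higher, in electronic energy in the gas phase.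

Last, another functional on another basis set: its single point has a barrier of 27.5 kcal/mol in electronic energy above the separated molecules at M06-2X/def2-TZVP//B3LYP-D3(BJ)/def2-SVP in the gas phase. The step then stands at a reaction energy that comes to -33.9 kcal/mol in electronic energy between the separate, relaxed molecules of the two sides at M06-2X/def2-TZVP//B3LYP-D3(BJ)/def2-SVP in the gas phase. And the shift in the barrier? With B3LYP-D3(BJ)/def2-SVP as the reference, M06-2X/def2-TZVP//B3LYP-D3(BJ)/def2-SVP gives a barrier, counted from the separated molecules, that is 7.2 kcal/mol higher, in electronic energy in the gas phase.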